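Two trifluoromethyl groups and a dioxolanyl group stand on or next to the reacting atoms in the reaction as drawn, `FC(F)(F)[C:1]1=[C:2](C(F)(F)F)[C@@:9]2(C3OCCO3)O[C@@H:8]1[CH:3]=[CH:6]2>>FC(F)(F)[c:1]1[c:2](C(F)(F)F)[c:9](C2OCCO2)o[cH:8]1.[CH:6]#[CH:3]`. As drawn, from left to right, this step is a retro-Diels-Alder loss of an alkyne from a 7-oxanorbornadiene to a furan.

The left side is a single bicyclic molecule with C8 and C9 as its bridgeheads. Three bridges join these two atoms: the ring oxygen atom, the pair C1 and C2, and the pair C3 and C6. C1 is bonded to C8 and C2 to C9, and a double bond links C1 with C2. C3 is bonded to C8 and C6 to C9, and a second double bond links C3 with C6. Each of C1 and C2 carries a trifluoromethyl group. C9 bears the dioxolanyl group, attached through the carbon between that group's two oxygen atoms, and has no hydrogen. C8, C3 and C6 each bear one hydrogen.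

The right side holds two separate molecules: a substituted furan with C1, C2, C8 and C9 as its ring carbons, and ethyne, whose two carbons are C3 and C6. The carbon-carbon single bonds C9-C6 and C8-C3 break, and no two atoms that stand apart in the reactant become bonded. C3-C6 is drawn double on the left and triple on the right. In the Kekulé drawing of the furan, C9-C2 and C1-C8 each rise to a double bond, and C2-C1 drops to a single bond.

Each reaction energy is taken between the separate, relaxed molecules of the two sides; all energies are electronic energies in the gas phase; the geometries come from B3LYP-D3(BJ)/def2-SVP and stay the same at both levels. At B3LYP/def2-SVP this step's reaction energy is 9.3 kcal/mol; at B3LYP-D3(BJ)/def2-SVP it is 16.2 kcal/mol; that is a shift of +6.9 kcal/mol. Among the 242 steps counted for this class, the median shift is +7.0 kcal/mol, with eight of ten between +5.5 kcal/mol and +10.2 kcal/mol; this step is among those counted and lies inside that span. On a further step of the class, the reaction energy at B3LYP-D3(BJ)/def2-SVP is estimated as the one at B3LYP/def2-SVP plus 7.0 kcal/mol; 3.2 kcal/mol is the margin (how far that span reaches from its median); what the margin covers is the shift's spread among the counted steps, not the error of either level. For this step the rule yields 9.3 kcal/mol plus 7.0 kcal/mol, that is 16.3 kcal/mol, against 16.2 kcal/mol at B3LYP-D3(BJ)/def2-SVP, 0.1 kcal/mol away, inside the margin.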